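`CC[CH:4]=[N+:8]=[N-:5].C[C:2]#[CH:3]>>CC[C@@H:4]1[N:8]=[N:5][CH:3]=[C:2]1C`

`c1ccc([CH:4]=[N+:8]=[N-:5])cc1.C[C:2]#[CH:3]>>C[C:2]1=[CH:3][N:5]=[N:8][C@@H:4]1c1ccccc1`

Read from left to right, both reactions drawn here are of one class: each is a 1,3-dipolar cycloaddition of a diazo compound to an alkyne.

The one change between the two structures is the group on C4: an ethyl group in the ethyl member, a phenyl group in the phenyl member. Everything else as drawn is shared. The diazo compound is a chain of three atoms, C4, N8 and N5. C4 bears a hydrogen and the varied group and is double-bonded to N8, with a formal positive charge on N8 and a formal negative charge on N5. The partner in both members is propyne: C2 bears a methyl group, C3 bears a hydrogen, and a triple bond joins the two. Two bonds form, C4-C2 and N5-C3. No bond is drawn as breaking outright. C4-N8 drops to a single bond, and C2-C3, triple in propyne, is drawn double in the product. The varied group sits directly on a reacting atom: C4 is one end of the new bond C4-C2. Each product is a five-membered ring of C4, N8, N5, C3 and C2, with double bonds between N8 and N5 and between C3 and C2. In it, C4 has four single bonds, one of them to the varied group.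

Every barrier below is an electronic energy in the gas phase; at 1.0 kcal/mol or less a gap counts as too close to call; one set of geometries, from B3LYP-D3(BJ)/def2-SVP, serves both levels; the zero of both barriers is the separated molecules.

The ethyl member comes to a barrier of 13.4 kcal/mol at B3LYP-D3(BJ)/def2-SVP, the phenyl member to one of 14.5 kcal/mol; the gap is 1.1 kcal/mol, and the lower barrier is the ethyl member's.

At B3LYP-D3(BJ)/def2-TZVP, the ethyl member has a barrier of 15.5 kcal/mol and the phenyl member one of 16.8 kcal/mol; between the two lies a gap of 1.3 kcal/mol, the ethyl member being the lower.

The ethyl member's barrier moves by +2.1 kcal/mol from B3LYP-D3(BJ)/def2-SVP to B3LYP-D3(BJ)/def2-TZVP, the phenyl member's by +2.3 kcal/mol: the gap (the phenyl member's barrier less the ethyl member's) goes from +1.1 kcal/mol to +1.3 kcal/mol and so moves by 0.2 kcal/mol.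

With 560 pairs of 484 reactions of this class counted, a single barrier moves by a median of 2.5 kcal/mol, the gap of a pair by a median of 0.4 kcal/mol, signs left aside; eight of ten gaps stay within 1.0 kcal/mol; of the 403 pairs with a called gap at B3LYP-D3(BJ)/def2-SVP the order is the same at B3LYP-D3(BJ)/def2-TZVP for 353, the other way round for 1 and too close to call for 49; the class's count takes in this pair too.

Should a further pair of this class come up, the gap at B3LYP-D3(BJ)/def2-TZVP is estimated as the gap at B3LYP-D3(BJ)/def2-SVP, plus or minus 1.0 kcal/mol in eight cases of ten; a barrier by itself moves by 2.5 kcal/mol in the median, at least twice as far as a gap (0.4 kcal/mol); how true either level is lies outside these numbers.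

This pair's gap moves by 0.2 kcal/mol, within the allowance of 1.0 kcal/mol; the pair's order holds: the ethyl member has the lower barrier at B3LYP-D3(BJ)/def2-SVP and at B3LYP-D3(BJ)/def2-TZVP.

How often such an estimate holds was counted on some computed cases of the class; for further cases it may hold less often.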